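`CC(C)[C:9]#[N+:7][O-:1].CCOC(=O)[C:2]#[CH:3]`

Five atoms make up the ring in which the bonds change: O1, N7 and C9 from one molecule, C2 and C3 from the other. What has to be known at the outset is what those two molecules are, and the reaction as drawn says it: `CC(C)[C:9]#[N+:7][O-:1].CCOC(=O)[C:2]#[CH:3]>>CCOC(=O)[c:2]1[c:9](C(C)C)[n:7][o:1][cH:3]1`. As drawn, from left to right, this step is a 1,3-dipolar cycloaddition of a nitrile oxide to an alkyne.

Take the left side atom by atom. C9 carries the isopropyl group and is triply bonded to N7; N7 bears the positive charge and is bonded to O1, which bears the negative charge. In the other molecule, C2 carries the ester group and is triply bonded to C3, which carries a hydrogen. On the right, two bonds have formed, C9-C2 and O1-C3. O1 stays bonded to N7, N7 to C9 and C2 to C3, so the five atoms close into one ring.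

That much the drawing settles. It leaves the height of the saddle point open, and a sceptic has more to ask. Counted from where? By which level of theory? In which medium? Each of these has to be pinned down before a single figure means anything. Unless something else is named, an energy here is an electronic energy at ωB97M-V/def2-TZVP on geometries from B3LYP-D3(BJ)/def2-SVP in the gas phase and a barrier is counted from the separated molecules.

With those terms fixed, the calculation gives a 9.2 kcal/mol barrier above the separated molecules, in electronic energy at ωB97M-V/def2-TZVP//B3LYP-D3(BJ)/def2-SVP in the gas phase.

Must the count begin with the molecules apart, though? The two partners also form a complex, a minimum of its own at the reactant end of the path. Starting there, the climb comes out as a 16.2 kcal/mol barrier above the complex of the two partners, in electronic energy at ωB97M-V/def2-TZVP//B3LYP-D3(BJ)/def2-SVP in the gas phase. How far apart do the two zeros lie? Counted from the complex of the two partners the barrier in electronic energy at B3LYP-D3(BJ)/def2-SVP in the gas phase is 9.2 kcal/mol higher than counted from the separated molecules. One caution: in a basis of this size each partner borrows the other's basis functions once the two are close, which lowers the complex and the transition state by a few kcal/mol against the separated molecules (basis-set superposition).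

Next comes the question of method. Keep the structures, change the level: what does each one report? Level after level on the same structures (the saddle point and the minima on both sides, from B3LYP-D3(BJ)/def2-SVP), the barrier in electronic energy above the separated molecules in the gas phase reads 5.0 kcal/mol at B3LYP-D3(BJ)/def2-SVP, 10.6 kcal/mol at M06-2X/6-311+G(d,p), 7.7 kcal/mol at PBE0-D3(BJ)/def2-TZVP, 10.2 kcal/mol at ωB97X-D/6-311+G(d,p) and 9.2 kcal/mol at ωB97M-V/def2-TZVP.

Each of these then has to be checked against the level that supplied the geometries. Set against B3LYP-D3(BJ)/def2-SVP, M06-2X/6-311+G(d,p)//B3LYP-D3(BJ)/def2-SVP raises the barrier, counted from the separated molecules, by 5.6 kcal/mol; both barriers are in electronic energy in the gas phase. Next in the same comparison, set against B3LYP-D3(BJ)/def2-SVP, PBE0-D3(BJ)/def2-TZVP//B3LYP-D3(BJ)/def2-SVP raises the barrier, counted from the separated molecules, by 2.7 kcal/mol; both barriers are in electronic energy in the gas phase. The third comparison runs the same way: set against B3LYP-D3(BJ)/def2-SVP, ωB97X-D/6-311+G(d,p)//B3LYP-D3(BJ)/def2-SVP raises the barrier, counted from the separated molecules, by 5.2 kcal/mol; both barriers are in electronic energy in the gas phase.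

One question remains: what do the surroundings do to the barrier? The barrier, counted from the separated molecules, rises by 2.6 kcal/mol on the way from the gas phase into a conductor-like polarizable continuum model of acetonitrile, at B3LYP-D3(BJ)/def2-SVP, in electronic energy. With the second model of that solvent, the barrier, counted from the separated molecules, rises by 2.4 kcal/mol on the way from the gas phase into the SMD (solvation model based on density) continuum model of acetonitrile, at B3LYP-D3(BJ)/def2-SVP, in electronic energy. The other solvent gets the same two treatments. The barrier, counted from the separated molecules, rises by 1.4 kcal/mol on the way from the gas phase into a conductor-like polarizable continuum model of toluene, at B3LYP-D3(BJ)/def2-SVP, in electronic energy. In its second model, the barrier, counted from the separated molecules, rises by 2.1 kcal/mol on the way from the gas phase into the SMD (solvation model based on density) continuum model of toluene, at B3LYP-D3(BJ)/def2-SVP, in electronic energy.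

Where, finally, does the step lead, once the ring has closed?

The path shows a -79.2 kcal/mol reaction energy between the minima at the two ends of the path, in electronic energy at B3LYP-D3(BJ)/def2-SVP in the gas phase. The same path has a -83.6 kcal/mol reaction energy between the minima at the two ends of the path, in electronic energy at ωB97M-V/def2-TZVP//B3LYP-D3(BJ)/def2-SVP in the gas phase.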